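Both sides of this step keep the same bonds and the same stereocentres, and you draw them alike: `c1(O)c(-c2cc(CC=C)ccc2O)cc(c[c:8]1[C@H:3]1[CH2:7][C@@:10]([OH:5])([CH3:2])[CH2:6][CH2:1][C@@H:9]1[CH:4](C)C)CC=C`. Each benzene ring carries a hydroxyl and an allyl group, and the benzene rings are bonded directly to each other. The moving part is the saturated carbocycle C3-C7-C10-C6-C1-C9. C3 carries the aryl ring at C8, C9 carries the isopropyl group at C4, and C10 carries the methyl C2 and the hydroxyl O5. What does that ring do? The motion is a cyclohexane ring leaving its chair. Where do the geometries and energies come from? Both energies and geometries stem from the neural network potential OrbMol v2. How do the groups stand on the ring? C8 on C3 is equatorial, C2 on C10 is equatorial, O5 on C10 is axial and C4 on C9 is equatorial in the starting chair. The path starts from this chair, which need not be the lower one.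

The forecaster, looking only at the drawing and the motion, took this to be a comfortable chair, with only the small hydroxyl axial, and chose the cost of plain cyclohexane leaving its chair as the baseline. The main concern was the neighbouring aryl and isopropyl groups, which sat gauche across C3-C9 and which the forecaster mistakenly thought would be pushed together as that part of the ring flattened during the crossing, though such flattening turns a trans-diequatorial pair apart. The forecaster reasoned that the path could avoid part of this supposed crowding by placing most of its torsional change near C10, C6 and C1, and therefore allowed only a small increase in the barrier. Axial O5 seemed to have only light contacts with the axial hydrogens on C3 and C1, and the forecaster counted their loss as a small relief, while the groups on C10 appeared able to swing toward isoclinal positions at little cost. In the twist-boat, the forecaster thought, the phenol hydroxyl ortho to C8 could turn toward O5, or O5 could interact with the aryl face, but that phenol probably already favoured the other ring's oxygen or its pi cloud, and the chair might hold a similar contact, which left the end state only a modest stabilisation. The forecaster concluded that the barrier would lie near the cyclohexane value and the twist-boat slightly below its cyclohexane counterpart.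

Where does the calculation set its scale? Barriers start from the starting minimum, as gas-phase electronic energy. Leaving the chair, the ring makes a climb of 11.0 kcal/mol to the saddle point. A single starting conformer stands behind the barrier. The forecast of 10.8 kcal/mol for the barrier proved 0.2 kcal/mol too low.

Where does the path end? A chair stands at the start and a twist-boat at the end. The second minimum sits 5.4 kcal/mol above the first. The guess of 5.2 kcal/mol for the end minus the start lay 0.2 kcal/mol too low. The path also carries a barrier of 5.6 kcal/mol for the way back. What stands behind these energies? The potential aims to copy ωB97M-V in def2-TZVPD. How does the puckering run along the path? The ring's puckering amplitude is 0.58 Å in the chair, 0.60 Å at the top of the barrier and 0.79 Å in the twist-boat. What remains open? This is the first leg of a ring inversion; the way on to the other chair was not computed.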